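`N#C[C:4]#[N+:9][O-:1].CN(C)/[CH:2]=[CH:7]/C=O`

Groups first, straight off the drawing: a cyano group sits on C4 of `N#C[C:4]#[N+:9][O-:1]`, while `CN(C)/[CH:2]=[CH:7]/C=O` has a dimethylamino group on C2 and an aldehyde group on C7. The product side is one molecule, `CN(C)[C@@H:2]1[O:1][N:9]=[C:4](C#N)[C@H:7]1C=O`. The step drawn here, read from left to right, is a 1,3-dipolar cycloaddition of a nitrile oxide to an alkene.

Left side, molecule one: C4 is the nitrile oxide carbon, triple-bonded to N9, and N9 is joined to O1. N9 carries a formal plus charge and O1 a formal minus charge. Left side, molecule two: C7-C2 is the alkene double bond, with the dimethylamino and aldehyde groups drawn trans across it.

Two bonds form. C4-C7 is a new bond from the nitrile oxide carbon to the carbon with the aldehyde group, and O1-C2 is a new bond from the oxygen to the carbon with the dimethylamino group. The other pairing of ends, O1 with C7 and C4 with C2, is absent from this drawing. C7-C2 drops to a single bond, and C4-N9 is a double bond on the product side. The formal charges on N9 and O1 are gone from the drawn product.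

The ring reads O1, N9, C4, C7, C2 and has five members. The drawn alkene has no stereocentre, and the product has two, C2 and C7, each with one hydrogen and each with its configuration specified.

In this class two molecules become one; a single level serves throughout, B3LYP-D3(BJ)/def2-SVP in the gas phase, for geometries and harmonic frequencies too; a reaction energy here is the product side's energy less the reactant side's, taken between the separate, relaxed molecules of the two sides. This step's reaction energy: -30.4 kcal/mol in electronic energy, -27.8 kcal/mol with zero-point energy; the correction is +2.6 kcal/mol. Every vibration keeps some energy even at absolute zero, its zero-point energy; one molecule made from two has more vibrations than the two had together. Taking every class together, over 22,029 computed steps in which two molecules become one, none larger than 28 non-hydrogen atoms, +4.5 kcal/mol is the median correction, and from +3.4 kcal/mol to +5.6 kcal/mol lie four in five; for a step whose class is not counted, that gives: electronic reaction energy plus 4.5 kcal/mol, margin 1.1 kcal/mol. That count is mostly of cycloadditions, though, and a whole class of any kind can lie outside its margin. Within the class, over 1,539 counted steps, the correction has its median at +3.8 kcal/mol; +3.0 kcal/mol to +4.6 kcal/mol holds four of five; the step told here stands under that range. The class's rule gives a further step's reaction energy with zero-point energy as its electronic reaction energy plus 3.8 kcal/mol, give or take 0.8 kcal/mol (how far that range reaches from its median); the two margins come from how far the corrections scatter; the error of the level itself is in neither. For this step the count of molecules alone leads to -25.9 kcal/mol, the calculation to -27.8 kcal/mol: a gap of 1.9 kcal/mol, outside the count's margin of 1.1 kcal/mol. The class's rule, worked likewise: -30.4 kcal/mol plus 3.8 kcal/mol gives -26.6 kcal/mol, 1.2 kcal/mol from the computed -27.8 kcal/mol, outside the class's margin of 0.8 kcal/mol; the nearer estimate is the class's. On the same geometries the more reliable ωB97M-V/def2-TZVP gives this step an electronic reaction energy of -43.1 kcal/mol.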